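A: Start from the drawing, `C1CCC(/[CH:2]=[CH:4]\[CH2:8][O:6][CH:7]=[CH2:1])C1`. C2 carries a cyclopentyl ring and is joined to C4 by a cis double bond. C4 is followed by the methylene C8, then O6, then the vinyl group C7 and C1, which bears nothing but hydrogen.

B: Which bonds have to change to reach `C1CCC([C@H:2]([CH2:1][CH:7]=[O:6])[CH:4]=[CH2:8])C1`?

A: C1-C2 forms and O6-C8 breaks. C7-O6 rises to a double bond, as does C8-C4. C1-C7 drops to a single bond, and so does C4-C2. The reacting atoms form a ring of six atoms at the transition state, a chair.

B: What would one expect from the structures alone?

A: The forecaster reasoned that the cis alkene should push the cyclopentyl group toward a pseudoaxial place in the chair, which should raise the barrier somewhat. It thought that the alkyl group on C2 would steady the character developing there. The forecaster judged that the bare vinyl end would bring no acceleration, so it expected a barrier near that of a simple aliphatic system. For the reaction energy the forecaster argued that the new carbonyl group should outweigh the cost of trading the cis alkene for a terminal one.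

B: State the convention, then the height.

A: Here barriers are counted from the reactant at its lowest located minimum; unless something else is named they are given in electronic energy, in the gas phase, at ωB97M-V/def2-TZVP//B3LYP-D3(BJ)/def2-SVP. The saddle point stands as a 32.9 kcal/mol barrier in electronic energy above the reactant at its lowest located minimum at ωB97M-V/def2-TZVP//B3LYP-D3(BJ)/def2-SVP in the gas phase.

B: The blind forecast of 27.0 kcal/mol for the barrier in electronic energy above the reactant at its lowest located minimum at ωB97M-V/def2-TZVP//B3LYP-D3(BJ)/def2-SVP in the gas phase lies 5.9 kcal/mol under the calculated value.

A: On the energy balance of the two sides, the blind forecast of -18.0 kcal/mol for the reaction energy in electronic energy between the separate, relaxed molecules of the two sides at ωB97M-V/def2-TZVP//B3LYP-D3(BJ)/def2-SVP in the gas phase lies 1.0 kcal/mol under the calculated value and counts as a hit.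

B: Now go through the kinds of energy for this one saddle point.

A: With the vibrations counted at their lowest level, going from electronic energy to electronic energy with zero-point energy at B3LYP-D3(BJ)/def2-SVP in the gas phase lowers the barrier, counted from the reactant at its lowest located minimum, by 1.2 kcal/mol. Next, going from electronic energy to enthalpy at B3LYP-D3(BJ)/def2-SVP in the gas phase lowers the barrier, counted from the reactant at its lowest located minimum, by 1.8 kcal/mol. Then, going from electronic energy to free energy (harmonic, 1 atm) at B3LYP-D3(BJ)/def2-SVP in the gas phase raises the barrier, counted from the reactant at its lowest located minimum, by 1.3 kcal/mol.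

B: And the treatment of the low modes?

A: There going from electronic energy to free energy (low modes after Grimme, 1 atm) at B3LYP-D3(BJ)/def2-SVP in the gas phase moves the barrier, counted from the reactant at its lowest located minimum, by 0.1 kcal/mol, which counts as about the same.

B: The standard state remains.

A: For a dissolved species the free energy is referred to a fixed unit concentration, where a gas is referred to a fixed unit pressure. Quoted on that footing, the calculation yields a 34.3 kcal/mol barrier in free energy (harmonic, 1 M) above the reactant at its lowest located minimum at ωB97M-V/def2-TZVP//B3LYP-D3(BJ)/def2-SVP in the gas phase.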